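The methoxy member: `CO[C:4]1=[C:8](Cl)[CH2:5][O:2][C:7](=O)[CH2:6]1>>CO[C:4]([C:8](Cl)=[CH2:5])=[CH2:6].O=[C:7]=[O:2]`. The isobutyl member: `CC(C)C[C:4]1=[C:8](Cl)[CH2:5][O:2][C:7](=O)[CH2:6]1>>CC(C)C[C:4]([C:8](Cl)=[CH2:5])=[CH2:6].O=[C:7]=[O:2]`. The pair shown is made of two reactions of a single class: from left to right as drawn, a retro-hetero-Diels-Alder loss of carbon dioxide from a 3,6-dihydro-2-pyranone to a diene each time.

The methoxy member and the isobutyl member share one core on the left-hand side: a six-membered ring of C4, C8, C5, O2, C7 and C6, with a double bond between C4 and C8, a chlorine on C8 and a carbonyl oxygen on C7. Each right-hand side holds two molecules: an open-chain diene and carbon dioxide, whose carbon is C7 and whose oxygens are O2 and the old carbonyl oxygen. Two bonds of the ring are gone on that side. C6-C7 breaks. C5-O2 breaks. Three new double bonds stand in their place. C6-C4 rises to a double bond. C8-C5 rises to a double bond. O2-C7 rises to a double bond. C4-C8 drops to a single bond. The one change between the two reactions is the group on C4: a methoxy group, joined through its oxygen, in the methoxy member, and an isobutyl group, joined through a methylene carbon, in the isobutyl member. On the left-hand side this group sits on a ring carbon at one end of the double bond. On the right-hand side it sits on an inner carbon of the diene, with C6 as a methylene neighbour and C8 as the other. On both sides, C4 is an atom whose bonds change, and the group is attached directly to it.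

Only the level changes; the reaction energies stay electronic and in the gas phase; which member has the lower, that is the more negative, reaction energy is said only for differences above 1.0 kcal/mol; both reaction energies are defined alike: the difference between the separate, relaxed molecules of the two sides, with the left-hand side subtracted; the structures of reactants and products were optimised once, at B3LYP-D3(BJ)/def2-SVP, and both levels use them. For the reaction energy at B3LYP-D3(BJ)/def2-SVP the calculation returns -1.4 kcal/mol for the methoxy member and 4.9 kcal/mol for the isobutyl member, so that the methoxy member lies 6.3 kcal/mol lower. Taken at ωB97M-V/def2-TZVP, the reaction energy is -3.0 kcal/mol in the methoxy member's case and 3.5 kcal/mol in the isobutyl member's, so that the methoxy member lies 6.5 kcal/mol lower. Run the isobutyl member's reaction forwards and the methoxy member's backwards, on paper: the energy of that exchange is the isobutyl member's reaction energy less the methoxy member's. The shifts from B3LYP-D3(BJ)/def2-SVP to ωB97M-V/def2-TZVP are -1.6 kcal/mol (the methoxy member) and -1.4 kcal/mol (the isobutyl member); the difference between the two changes by 0.2 kcal/mol, from +6.3 kcal/mol to +6.5 kcal/mol. The count for this class covers 387 pairs built from 306 reactions: the median sizes are 1.3 kcal/mol for the shift of a reaction energy and 0.4 kcal/mol for the change of a difference; in eight pairs out of ten the change stays at 1.2 kcal/mol or less; ranking is possible at B3LYP-D3(BJ)/def2-SVP for 285 pairs: at ωB97M-V/def2-TZVP the ranking comes out the same in 254, opposite in none, too close to call in 31; this pair was itself counted. Looking ahead to the next pair of this class, take the difference at ωB97M-V/def2-TZVP to be its value at B3LYP-D3(BJ)/def2-SVP: within 1.2 kcal/mol of that value eight times out of ten; the lower member stays the lower in 254 of 285 pairs that can be ranked; one reaction energy alone shifts by 1.3 kcal/mol in the median, at least double the 0.4 kcal/mol of a difference; what is measured is the change of level, not the error of either level. This pair's own difference changes by 0.2 kcal/mol between the two settings, within the rule's 1.2 kcal/mol; the ranking is the same both times: the methoxy member lies lower at B3LYP-D3(BJ)/def2-SVP and at ωB97M-V/def2-TZVP.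

How often such an estimate holds was counted on some computed cases of the class; for further cases it may hold less often.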